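`[H]/N=C(/C)[N@@+:5](N)([CH:3]=C)[CH2-:8]`

Three atoms make the ring at the saddle point: N5, C3 and C8. That is where I look. I start from `[H]/N=C(/C)[N@@+:5](N)([CH:3]=C)[CH2-:8]`. N5 carries a formal positive charge and four substituents: the amidine carbon, an amino group, the vinyl carbon C3 and the methylene C8. C8 carries the formal negative charge. Plus and minus sit on neighbouring atoms.

Now the product, `[H]/N=C(/C)[N:5](N)[CH2:8][CH:3]=C`. C8 is still attached to N5. C3 is now attached to C8. So the vinyl group moves from nitrogen to the carbon next door. C8-C3 forms. N5-C3 breaks. Both formal charges are gone in the drawn product. An allyl group hangs on a neutral N5. One step, two bonds, and I commit to that.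

The saddle point and the minima on both sides were optimised at B3LYP-D3(BJ)/def2-SVP. Every other level is a single point on those structures. What do I want to know? How high is the climb from the ylide to the three-membered ring? And how much does that number move when I change the level while keeping the structures?

I need a convention for the energies: what follows is electronic energy at B3LYP-D3(BJ)/def2-SVP in the gas phase wherever nothing else is named, with each barrier counted from the minimum at the reactant end of the path.

Shifts come ahead of absolute values. I take the same functional with its dispersion term left off as my opening comparison. The calculation finds that, in electronic energy in the gas phase, the change from B3LYP-D3(BJ)/def2-SVP to B3LYP/def2-SVP//B3LYP-D3(BJ)/def2-SVP lowers the barrier, counted from the minimum at the reactant end of the path, by 1.1 kcal/mol. Then I go to the other level on my list, where the calculation finds that, in electronic energy in the gas phase, the change from B3LYP-D3(BJ)/def2-SVP to ωB97M-V/def2-TZVP//B3LYP-D3(BJ)/def2-SVP raises the barrier, counted from the minimum at the reactant end of the path, by 2.0 kcal/mol.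

Now the barriers themselves, in the same order. At the geometry's own level the calculation gives a barrier of 11.1 kcal/mol in electronic energy above the minimum at the reactant end of the path at B3LYP-D3(BJ)/def2-SVP in the gas phase. Next the calculation gives a barrier of 9.9 kcal/mol in electronic energy above the minimum at the reactant end of the path at B3LYP/def2-SVP//B3LYP-D3(BJ)/def2-SVP in the gas phase. The third single point gives a barrier of 13.1 kcal/mol in electronic energy above the minimum at the reactant end of the path at ωB97M-V/def2-TZVP//B3LYP-D3(BJ)/def2-SVP in the gas phase.

What about the distance between the two minima? The calculation gives a reaction energy of -83.2 kcal/mol in electronic energy between the minima at the two ends of the path at B3LYP-D3(BJ)/def2-SVP in the gas phase. Next comes a reaction energy of -84.8 kcal/mol in electronic energy between the minima at the two ends of the path at B3LYP/def2-SVP//B3LYP-D3(BJ)/def2-SVP in the gas phase. The third value the calculation gives is a reaction energy of -80.5 kcal/mol in electronic energy between the minima at the two ends of the path at ωB97M-V/def2-TZVP//B3LYP-D3(BJ)/def2-SVP in the gas phase.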